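Note to self, start with the groups in `CC[C:8](=[O:7])/[CH:5]=[C:3](/C)[O:1][C:9](=O)N(C)C>>CC/[C:8]([O:7][C:9](=O)N(C)C)=[CH:5]/[C:3](C)=[O:1]`: C8 carries an ethyl group, C3 carries a methyl group, and C5, the carbon between them, carries one hydrogen. As drawn, from left to right, this step is a 1,5-shift of an acyl group between the two oxygens of an enol ester of a 1,3-dicarbonyl compound.

The reactant is an open chain with no ring anywhere. C8 is a ketone carbon, double-bonded to O7 and single-bonded to C5. C5 and C3 share the carbon-carbon double bond. C3 also holds O1, so O1 is the enol oxygen. O1 is bonded in turn to C9, the acyl carbon. C9 has its own doubly bonded oxygen and a nitrogen with two methyl groups, and neither of those two atoms appears among the bonds that change. The ethyl group, the methyl group and the hydrogen on C5 also stay where they are.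

Six bonds are in play. One new bond links two atoms that are apart in the reactant: O7-C9 forms. One bond is lost: O1-C9 breaks. The other four change order only. C8-C5 rises to a double bond and C5-C3 drops to a single bond. C3-O1 rises to a double bond and O7-C8 drops to a single bond.

The product carries the acyl group on O7, at the ethyl end of the chain. C8 now bears the ethyl group, O7 and the double bond to C5, and C3 is now a ketone carbon with the methyl group and O1.

On geometries from B3LYP-D3(BJ)/def2-SVP throughout: electronic energies in the gas phase, with barriers from the reactant at its lowest located minimum. 25.7 kcal/mol at M06-2X/def2-TZVP, 23.0 kcal/mol at ωB97M-V/def2-TZVP: this step's barrier moves by -2.7 kcal/mol between the two. Its class, 208 steps computed alike, has a median of -2.2 kcal/mol for that change, with eight of ten from -2.6 kcal/mol to -1.7 kcal/mol: this step lies under the lower end of that span. For a next step of this class computed alike: add the class's median to the barrier at M06-2X/def2-TZVP and allow for 0.5 kcal/mol: in eight of ten or more of these steps the sum lay that near the barrier at ωB97M-V/def2-TZVP. This step's own sum, 23.5 kcal/mol, misses its barrier at ωB97M-V/def2-TZVP by 0.5 kcal/mol: within the allowance; that allowance is the span's longer side: a step can lie beyond the nearer end of the span and within the allowance; without the median added the miss is 2.7 kcal/mol; this step is itself among the 208 steps counted.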